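Question: how high is the barrier of the step below, and how does that figure depend on the kind of energy and on the point from which it is counted?

The reaction as drawn is `FC(F)(F)[C:9](=[CH2:3])[CH-:2][N+:8]#[C:7]C(F)(F)F>>FC(F)(F)[C:9]1=[CH:2][N:8]=[C:7](C(F)(F)F)[CH2:3]1`. One trifluoromethyl group sits on C9 and a second on C7, the carbon triply bonded to N8. C9 is doubly bonded to C3, a methylene end, and singly bonded to C2. C2 bears one hydrogen and the formal negative charge, and its neighbour N8 bears the formal positive charge.

Comparing the two sides, the new bond C7-C3 forms. C9-C3 drops to a single bond, C7-N8 drops to a double bond, and C2-C9 rises to a double bond. The product is a five-membered ring that holds one nitrogen atom. As drawn, from left to right, this step is a 1,5-electrocyclisation of a C-vinyl nitrile ylide.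

Three questions are open. How high is the saddle point between these two ends? What happens to the figure as one kind of energy replaces another? From where does the count start?

What follows is electronic energy at ωB97M-V/def2-TZVP on geometries from B3LYP-D3(BJ)/def2-SVP in the gas phase, with each barrier counted from the reactant at its lowest located minimum, wherever nothing else is named. For the bare electronic energy, the calculation finds a barrier of 12.8 kcal/mol above the reactant at its lowest located minimum, in electronic energy at ωB97M-V/def2-TZVP//B3LYP-D3(BJ)/def2-SVP in the gas phase.

The next kind of energy takes in the vibrations at their zero point. With zero-point energy included, the climb comes out as a barrier of 12.4 kcal/mol above the reactant at its lowest located minimum, in electronic energy with zero-point energy at ωB97M-V/def2-TZVP//B3LYP-D3(BJ)/def2-SVP in the gas phase.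

The enthalpy of activation is the enthalpy difference between the saddle point and the reactant, the heat term of the climb. For this step, the climb in that quantity is a barrier of 11.8 kcal/mol above the reactant at its lowest located minimum, in enthalpy at ωB97M-V/def2-TZVP//B3LYP-D3(BJ)/def2-SVP in the gas phase.

Free energy comes next, first with every mode treated as harmonic. That treatment yields a barrier of 13.6 kcal/mol above the reactant at its lowest located minimum, in free energy (harmonic, 1 atm) at ωB97M-V/def2-TZVP//B3LYP-D3(BJ)/def2-SVP in the gas phase. With the low modes handled after Grimme, the step has a barrier of 13.1 kcal/mol above the reactant at its lowest located minimum, in free energy (low modes after Grimme, 1 atm) at ωB97M-V/def2-TZVP//B3LYP-D3(BJ)/def2-SVP in the gas phase.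

The standard state is the remaining choice. The harmonic treatment at that other standard state yields a barrier of 13.6 kcal/mol above the reactant at its lowest located minimum, in free energy (harmonic, 1 M) at ωB97M-V/def2-TZVP//B3LYP-D3(BJ)/def2-SVP in the gas phase. The treatment after Grimme at that standard state yields a barrier of 13.1 kcal/mol above the reactant at its lowest located minimum, in free energy (low modes after Grimme, 1 M) at ωB97M-V/def2-TZVP//B3LYP-D3(BJ)/def2-SVP in the gas phase.

Now the starting point of the count. One molecule reacts here, so no complex of two partners enters the question. The path has a starting point of its own, and the count from there yields a barrier of 12.8 kcal/mol above the minimum at the reactant end of the path, in electronic energy at ωB97M-V/def2-TZVP//B3LYP-D3(BJ)/def2-SVP in the gas phase.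

Where does the step lead?

The step has a -44.1 kcal/mol reaction energy between the minima at the two ends of the path, in electronic energy at B3LYP-D3(BJ)/def2-SVP in the gas phase.

The step has a -51.4 kcal/mol reaction energy between the minima at the two ends of the path, in electronic energy at ωB97M-V/def2-TZVP//B3LYP-D3(BJ)/def2-SVP in the gas phase.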